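I start with the drawing: `CC(C)[C:9]#[N+:3][N-:5]/[CH:2]=[CH:4]/C>>CC(C)[C:9]1=[N:3][N:5]=[CH:2][C@H:4]1C`. C9 carries an isopropyl group. C4 carries a methyl group and one hydrogen. C2 carries one hydrogen. N3 and N5 stand between C9 and C2, with the plus charge on N3 and the minus charge on N5. The open chain runs C9, N3, N5, C2, C4, and its two ends are the atoms that must meet.

The step drawn here, read from left to right, is a 1,5-electrocyclisation of an N-vinyl nitrile imine.

Now I list the changes as drawn. C9-C4 forms. That is the new bond, and I hold on to it. The product is a five-membered ring. C9-N3 is triple on the left and double on the right. N5-C2 rises to a double bond. C2-C4 drops to a single bond. N5-N3 is drawn single on both sides, and I give it no change of my own.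

I have my questions. How wide is the gap between C9 and C4 at the saddle point? How far has each bond come there? Does either end of the new bond change its charge? How high is the climb, and where does the step end?

I take the gap. The saddle point is a true one, with a single imaginary frequency of 369i cm-1. The calculation has C9-C4 measuring 2.40 Å at the transition state, set against C9-C4 measuring 1.51 Å at the product end of the path.

Next I need a measure of progress. By bond order is meant the Wiberg bond order in the IAO basis, by charge the IAO charge, at B3LYP-D3(BJ)/def2-SVP. How far has the new bond come? I read a C9-C4 bond order of 0.32 at the transition state, and C9-C4 stands at 25% of its change in bond order.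

Now the bonds of the chain. I take the two on the outside of the drawing: the saddle point has a C9-N3 bond order of 2.03 and a C2-C4 bond order of 1.52. I turn to the two around the nitrogen in the middle of the chain: there I find an N5-C2 bond order of 1.37 and an N5-N3 bond order of 1.33.

That settles the position on the path. This is an early transition state. The path runs in one stage.

The charges come next, one carbon at a time. For C9 I read a charge of -0.03 e on C9 at the reactant end of the path, then a charge of 0.04 e on C9 at the transition state. For C4 I read a charge of -0.19 e on C4 at the reactant end of the path, then a charge of -0.19 e on C4 at the transition state.

Only the energies remain. The level is PBE0-D3(BJ)/def2-TZVP//B3LYP-D3(BJ)/def2-SVP in the gas phase, the energies are given in electronic energy and a barrier is counted from the reactant at its lowest located minimum, unless something else is named. How high is the climb? It comes out as a 15.7 kcal/mol barrier above the reactant at its lowest located minimum, in electronic energy at PBE0-D3(BJ)/def2-TZVP//B3LYP-D3(BJ)/def2-SVP in the gas phase.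

Where does the step end? The ring closes with a reaction energy of -41.2 kcal/mol between the reactant and the product, each at its lowest located minimum, in electronic energy at PBE0-D3(BJ)/def2-TZVP//B3LYP-D3(BJ)/def2-SVP in the gas phase.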